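Notes to self on this cycloaddition. What the forecaster could see: the two drawn molecules, the list of bonds that change, and the level and medium asked about. What it could not see: any computed number.

Structures first. Partner A is `[CH2:2]=[CH:5]/[CH:1]=[CH:4]/[N+](=O)[O-]`, which bears C1, C2, C4 and C5, and partner B is `C=CC(=O)[CH:6]=[CH2:8]`, which bears C6 and C8. C4 carries the nitro group and C2 is the methylene end of the four-carbon chain; C6 is attached to the carbonyl carbon and C8 is the methylene end of that vinyl arm. C2-C6 forms and C4-C8 forms, so a six-membered ring closes. In the drawn product C5-C1 rises to a double bond, while C2-C5, C1-C4 and C6-C8 drop to single bonds.

Now the forecast. The forecaster reasoned that the nitro group drains one molecule and the carbonyl group drains the other. It reasoned that neither pairing of polarity would then help, so the barrier should stand above that of a matched pair. The forecaster thought that this orientation was the less polarised of the two possible ones, which it expected to add to the barrier. The exo approach was expected to bring no extra stabilisation. On geometry, the forecaster argued that the unsubstituted end C2 was the most polarised carbon of its chain, and it expected C2-C6 to be the shorter and more developed contact. The nitro-bearing C4 was thought to be electronically dampened, so C4-C8 should be the longer one. The saddle point should sit about midway along the path.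

On to the calculation, geometry first. The saddle point is exo with the carbonyl group s-cis to the C6-C8 double bond, its reacting atoms form a ring of six, and it has a single imaginary frequency of 438i cm-1. The optimised structure has a C2-C6 distance of 2.42 Å at the transition state. For this contact, the forecast of 2.18 Å for C2-C6 came out 0.24 Å too short. The other new bond shows a C4-C8 distance of 2.12 Å. The forecast of 2.38 Å for C4-C8 came out 0.26 Å too long. For reference, the finished ring has a C2-C6 distance of 1.55 Å at the product end of the path and a C4-C8 distance of 1.52 Å.

How far have the bonds come? A convention to keep in mind: bond orders are Wiberg bond orders in the IAO basis and charges are IAO charges, at B3LYP-D3(BJ)/def2-SVP. By that count, C2-C6 has made 28% of its change in bond order at the transition state, and C4-C8 has made 40% of its change in bond order. On average the two forming bonds stand at 34% of their change in bond order. Also worth noting: along the path the bonds change in one stage. As to where the saddle point lies, the blind forecast that the transition state would be central does not hold: this is an early transition state.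

Charge flow between the two molecules: partner A has given up 0.03 e of charge at the transition state, and partner B has taken up 0.03 e of charge at the transition state.

Energies. Convention: what follows is electronic energy at ωB97M-V/def2-TZVP on geometries from B3LYP-D3(BJ)/def2-SVP in the gas phase wherever nothing else is named, with each barrier counted from the separated molecules. Splitting the climb into its parts, the 18.3 kcal/mol of electronic energy to distort partner A, the 7.8 kcal/mol of electronic energy to distort partner B and the electronic interaction energy of -17.2 kcal/mol between them add up to the barrier of 8.9 kcal/mol in electronic energy above the separated molecules at B3LYP-D3(BJ)/def2-SVP in the gas phase. The ring closure comes with a -49.9 kcal/mol reaction energy in electronic energy between the separate, relaxed molecules of the two sides at ωB97M-V/def2-TZVP//B3LYP-D3(BJ)/def2-SVP in the gas phase. The climb itself is a barrier in electronic energy above the separated molecules at ωB97M-V/def2-TZVP//B3LYP-D3(BJ)/def2-SVP in the gas phase that comes to 15.3 kcal/mol. Against that number, the blind forecast of 24.0 kcal/mol for the barrier in electronic energy above the separated molecules at ωB97M-V/def2-TZVP//B3LYP-D3(BJ)/def2-SVP in the gas phase came out 8.7 kcal/mol too high.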